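I begin with the bonds in `COc1ccccc1[SiH2:4][N:6](C)[C:3](C)=[O:1]>>COc1ccccc1[SiH2:4][O:1]/[C:3](C)=[N:6]/C`: Si4-N6 breaks and Si4-O1 forms. As drawn, from left to right, this step is a 1,3-shift of a silyl group from nitrogen to oxygen.

I read the drawing atom by atom. Si4 carries two hydrogens and an aryl ring with a methoxy group on the ring carbon next to the silicon. N6 carries a methyl group, Si4 and C3. C3 carries a methyl group and O1. In the product, Si4 is bonded to O1, N6-C3 rises to a double bond and C3-O1 drops to a single bond. One molecule goes to one molecule, so there are no separated partners to count from.

I write my questions down now. How high is the saddle point between the two ends? From which minimum do I count it? How far does the number move when the structures stay and the level changes? Where does the step end?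

I take the height. What follows is electronic energy at ωB97M-V/def2-TZVP on geometries from B3LYP-D3(BJ)/def2-SVP in the gas phase, with each barrier counted from the reactant at its lowest located minimum, wherever nothing else is named. For this step the calculation gives a 14.4 kcal/mol barrier above the reactant at its lowest located minimum, in electronic energy at ωB97M-V/def2-TZVP//B3LYP-D3(BJ)/def2-SVP in the gas phase.

Now the starting point of the count. The minimum at the reactant end of the path is a starting point of its own. That start yields a 14.3 kcal/mol barrier above the minimum at the reactant end of the path, in electronic energy at ωB97M-V/def2-TZVP//B3LYP-D3(BJ)/def2-SVP in the gas phase.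

Next comes the level of theory. Keeping the structures of the saddle point and of the minima on both sides as B3LYP-D3(BJ)/def2-SVP gave them, the barrier in electronic energy above the reactant at its lowest located minimum in the gas phase is 16.5 kcal/mol at B3LYP-D3(BJ)/def2-SVP, 14.5 kcal/mol at B3LYP/6-31G(d), 16.0 kcal/mol at B3LYP-D3(BJ)/def2-TZVP, 14.5 kcal/mol at PBE0-D3(BJ)/def2-SVP and 14.4 kcal/mol at ωB97M-V/def2-TZVP.

I set each level against the one that made the geometries, and I take the pairs in turn. From B3LYP-D3(BJ)/def2-SVP to B3LYP/6-31G(d)//B3LYP-D3(BJ)/def2-SVP the barrier, counted from the reactant at its lowest located minimum, falls by 2.0 kcal/mol; both barriers are in electronic energy in the gas phase. The second pair is next. From B3LYP-D3(BJ)/def2-SVP to B3LYP-D3(BJ)/def2-TZVP//B3LYP-D3(BJ)/def2-SVP the barrier, counted from the reactant at its lowest located minimum, moves by 0.5 kcal/mol: the two values count as about the same; both barriers are in electronic energy in the gas phase. The third pair closes the comparison. From B3LYP-D3(BJ)/def2-SVP to PBE0-D3(BJ)/def2-SVP//B3LYP-D3(BJ)/def2-SVP the barrier, counted from the reactant at its lowest located minimum, falls by 2.0 kcal/mol; both barriers are in electronic energy in the gas phase.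

I turn to the end of the step, with the silyl group on O1. The path ends with a reaction energy that comes to 6.3 kcal/mol between the minima at the two ends of the path, in electronic energy at B3LYP-D3(BJ)/def2-SVP in the gas phase. The same path has a reaction energy that comes to 5.0 kcal/mol between the minima at the two ends of the path, in electronic energy at ωB97M-V/def2-TZVP//B3LYP-D3(BJ)/def2-SVP in the gas phase.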